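In `O=[C:9]1[CH2:7][C:4](C(F)(F)F)=[CH:3][C@@H:5](c2ccccc2)[O:1]1>>O=[C:9]=[O:1].FC(F)(F)[C:4](=[CH2:7])/[CH:3]=[CH:5]/c1ccccc1`, the bonds that have to break are C7-C9 and C5-O1, and the bonds that have to be made are the double bonds of C7-C4, C3-C5 and O1-C9, each from a single bond. The step drawn here, read from left to right, is a retro-hetero-Diels-Alder loss of carbon dioxide from a 3,6-dihydro-2-pyranone to a diene.

The reactant `O=[C:9]1[CH2:7][C:4](C(F)(F)F)=[CH:3][C@@H:5](c2ccccc2)[O:1]1` is a cyclic ester with a six-membered ring built from C9, C7, C4, C3, C5 and O1. C9 is the carbonyl carbon of the ester: it carries an oxygen outside the ring as a carbonyl group and is bonded to the ring oxygen O1 and to C7. C7 is a methylene group that links C9 to C4. C4 and C3 share the one double bond of the ring. C4 bears the trifluoromethyl group, and C3 bears one hydrogen. C5 is a saturated stereocentre that bears one hydrogen and the phenyl group and is bonded to C3 and to O1.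

The ring is thus opened at two places, C7-C9 on one side and C5-O1 on the other. One of the two fragments consists of C9, O1 and the carbonyl oxygen, and it leaves as `O=[C:9]=[O:1]`. O1 stays on C9, and O1-C9 rises to a double bond, so C9 ends with two double bonds to oxygen. The other fragment is the chain of C7, C4, C3 and C5, which is the diene `[CH2:7]=[C:4](/[CH:3]=[CH:5]/c1ccccc1)C(F)(F)F`. In this chain C7-C4 rises to a double bond, C3-C5 rises to a double bond, and C4-C3 drops to a single bond. The double bond of the ring has thereby given way to two double bonds joined through C4-C3.

The groups stay on their atoms. C7 keeps its two hydrogens and becomes the methylene end of the diene. The trifluoromethyl group stands on C4, the carbon next to C7 and C3. The phenyl group stands on C5, the other end of the diene, and C5 is no longer a stereocentre. The diene is drawn with the phenyl group and C4 trans across C3-C5. No hydrogen moves from one carbon to another, and the phenyl ring and the carbon-fluorine bonds are untouched.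

Counted from the minimum at the reactant end of the path, the energies are electronic, at B3LYP-D3(BJ)/def2-SVP in the gas phase; how far a bond has come is measured by the share made of its change in Wiberg bond order from end to end of the path. 33.2 kcal/mol is the barrier, -4.4 kcal/mol the reaction energy. The saddle point in numbers: C7-C9 1.73 Å (bond order 0.65) and C5-O1 2.25 Å (bond order 0.24). 54%: so far, on the mean, the two breaking bonds have come at the saddle point; over 409 steps of the class, computed alike, the median is 53%, and the middle eight tenths run from 50% to 56%: this step lies inside that span. Up to a reaction energy of -0.4 kcal/mol, their median, these steps make up the half with the lower reaction energies, with saddle points at a median of 53%; the other half at 54%: within a point of each other: in this class the two halves do not part; this step is of the half with the lower reaction energies. Three classes computed alike, in the order of their median reaction energies, each with that median and with the median of how far the bonds have come at its saddle points: a 1,3-dipolar cycloaddition of a nitrile oxide to an alkene, 1,461 steps: -34.6 kcal/mol, 26%; a [3,3]-sigmatropic rearrangement of an allylic cyanate or thiocyanate to an isocyanate or isothiocyanate, 162 steps: -29.8 kcal/mol, 38%; this step's class, 409 steps: -0.4 kcal/mol, 53%. In 0 of every 100 steps of this step's class the bond that stands in C7-C9's place is further along at the saddle point than the one in C5-O1's, in 100 the other way round; in 0 the two are level or no call can be made; in this step C5-O1 is the further along. Eight of ten or more of the steps of this step's class keep within 3 points of its median; allow for as much on a next step of the class. On the same geometries the more reliable ωB97M-V/def2-TZVP gives this step a barrier of 41.2 kcal/mol. At ωB97M-V/def2-TZVP the median reaction energy for the 1,3-dipolar cycloaddition of a nitrile oxide to an alkene would be about -45 kcal/mol in place of -34.6 kcal/mol.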